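`NC(=O)[CH2:4][N:1]1[CH2:6][CH2:8]1`

Two bonds have to break and one has to form in this rearrangement: C4-N1 breaks, C6-C8 breaks, and C4-C8 forms. The starting material is `NC(=O)[CH2:4][N:1]1[CH2:6][CH2:8]1`, in which the nitrogen N1 belongs to a three-membered ring with the methylene carbons C6 and C8 and carries, outside that ring, the methylene C4 of an acetamide side chain. The product is `NC(=O)[CH2:4][CH2:8][N:1]=[CH2:6]`. Here C4 has left the nitrogen and is attached to C8, the small ring is gone, and N1-C6 rises to a double bond. The primary amide group is drawn identically on both sides and takes no part in the bond changes. The whole event reads `NC(=O)[CH2:4][N:1]1[CH2:6][CH2:8]1>>NC(=O)[CH2:4][CH2:8][N:1]=[CH2:6]`, and the reacting atoms N1, C4, C8 and C6 form a ring of four atoms at the transition state.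

The drawn structures leave several matters open. Is the migration of C4 from nitrogen to carbon tied to the opening of the ring, or does one event come before the other? Where along the path does the transition state lie? How high is the barrier? Each of these has to be taken from the computed path, followed from the reactant end to the product end.

Two conventions are needed for that. On bonding, charges are IAO charges and bond orders are Wiberg bond orders in the IAO basis. On energies, unless something else is named, an energy here is an electronic energy at B3LYP-D3(BJ)/def2-SVP in the gas phase, and a barrier is counted from the minimum at the reactant end of the path.

The place to begin is the point close to the start of the stretch, and what there is to look at is the side-chain carbon C4 between its old partner N1 and its new partner C8, with the ring bond C6-C8 alongside. In the calculation, at 2% of the stretch of the path in which the bonds change the electronic energy at B3LYP-D3(BJ)/def2-SVP in the gas phase is 66.9 kcal/mol above the minimum at the reactant end of the path, with C4-C8 at 2.11 Å (bond order 0.09), C6-C8 at 1.43 Å (1.05), C4-N1 at 1.66 Å (0.86).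

The position of the saddle point is the next question, and here the transition state comes at 32% of the stretch of the path in which the bonds change. By the criterion of bond progress, judged by how far the bond changes have come, the transition state is early. The top of the path's own profile corresponds to a barrier of 94.4 kcal/mol in electronic energy above the minimum at the reactant end of the path at B3LYP-D3(BJ)/def2-SVP in the gas phase. A single-point refinement on the same geometries returns a barrier of 92.0 kcal/mol in electronic energy above the minimum at the reactant end of the path at ωB97M-V/def2-TZVP//B3LYP-D3(BJ)/def2-SVP in the gas phase.

The question of sequence concerns the ring bond against the two bonds at C4. For the migrating carbon's new attachment, along the path C4-C8 changes before C6-C8. For its old attachment, along the path C6-C8 lags behind C4-N1. Nothing is claimed here about the relative timing of the two changes at C4 itself. As to the overall form of the profile, the path runs in one stage.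

What remains is the product end of the stretch. The feature to inspect there is the separation of C6 and C8, the two carbons that shared the small ring in the starting material, together with the standing of C4 relative to C8 and N1. The computed path shows that at 97% of the stretch of the path in which the bonds change the electronic energy at B3LYP-D3(BJ)/def2-SVP in the gas phase is 47.3 kcal/mol above the minimum at the reactant end of the path, with C4-C8 at 1.50 Å (bond order 0.99), C6-C8 at 1.95 Å (0.17), C4-N1 at 2.35 Å (0.02).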